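The forecaster's first thought went to this reaction: `c1([C:9](=O)/[CH:7]=[CH:2]/c2ccc(Cl)cc2)c(nc(s1)Nc1ccc(cc1)Cl)C.OCC[S-:8]>>c1(nc(c(/[C:9]([O-])=[CH:7]\[C@@H:2](c2ccc(cc2)Cl)[S:8]CCO)s1)C)Nc1ccc(Cl)cc1`. It reasoned that the negative charge would flow from the soft sulfur anion through C7 onto the carbonyl oxygen on C9. The reaction is a conjugate addition of a thiolate to an unsaturated carbonyl compound.

How reactive is this acceptor? The forecaster argued that the amino-bearing thiazole ring on C9 would slightly weaken the carbonyl as an acceptor. It expected that the conjugation of the aryl group on C2 would be lost on attack. The forecaster concluded that this acceptor should react less readily than a simple unsubstituted one, and that some real barrier should exist.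

What of the nucleophile? The forecaster reasoned that a localised thiolate in the gas phase would be a very strong nucleophile. It also assumed that the thiolate would begin in a stabilising contact with the anilino hydrogen, and that the sulfur would have to weaken this contact to attack. The forecaster thought that this penalty should raise the barrier. It thought that the hydroxyl group could partly compensate by reaching the developing enolate oxygen. From these points the forecaster inferred a value for the barrier.

How far apart should the two reacting atoms stand at the saddle point? The forecaster expected an early transition state that would look like the reactants. It concluded that the forming C2-S8 bond should be clearly longer than a finished carbon-sulfur single bond.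

What has to be known first is the height of the barrier. The origin of the geometries and energies is OrbMol v2 (a neural network potential). The potential approximates ωB97M-V/def2-TZVPD. A small network trained on like steps at the potential's target DFT level corrected geometries and energies alike. Energies are gas-phase electronic energy, counted from the two partners' complex. This step has a barrier of 8.1 kcal/mol. The blind forecast of 8.0 kcal/mol for the barrier proved 0.1 kcal/mol too low. For the two sides, the calculation reports a reaction energy that comes to 6.0 kcal/mol between the minima at either end. A single conformer and arrangement of the partners was followed, and a lower one is not ruled out.

Where does the charge stand at the transition state? The charges and the Wiberg bond orders are from GFN2-xTB. The hydroxyethanethiolate has given up electron density at the transition state, and the substrate has taken up electron density at the saddle point.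

What of the bonds around the acceptor? In the reactant C7-C2 and the bond from C9 to oxygen are drawn double and C9-C7 single; in the product C7-C2 and the bond from C9 to oxygen are drawn single and C9-C7 double. The saddle point shows a C2-S8 bond order of 0.42 at the saddle point, beside a C7-C2 bond order of 1.40 and a C9-C7 bond order of 1.26.

One question remains: how far apart do C2 and S8 stand? The optimised structures give C2-S8 measuring 1.94 Å at the path's end and a C2-S8 distance of 2.33 Å at the saddle point. The guess of 2.45 Å for C2-S8 lay 0.12 Å too long. Not drawn is a hydrogen bond at all three points, from a hydroxyl hydrogen to S8. One barrier of the step, forward or back, lies near the method's error. The saddle point lies below the separated partners.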